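`C/[CH:6]=[N+:3](/C)[O-:1].C[CH:2]=[S:8]`

Reading the drawing as a bench chemist, I see a methyl group on each of C6, N3 and C2, and one hydrogen on each of the two carbons: `C/[CH:6]=[N+:3](/C)[O-:1].C[CH:2]=[S:8]>>C[C@H:6]1[N:3](C)[O:1][C@H:2](C)[S:8]1`. As drawn, from left to right, this step is a 1,3-dipolar cycloaddition of a nitrone to a thiocarbonyl group. On the left, the nitrone `C/[CH:6]=[N+:3](/C)[O-:1]` has C6 double-bonded to N3, with a formal plus charge on N3 and a formal minus charge on O1. Its partner `C[CH:2]=[S:8]` has C2 double-bonded to S8. On the right stands one neutral molecule, `C[C@H:6]1[N:3](C)[O:1][C@H:2](C)[S:8]1`, a five-membered ring of O1, N3, C6, S8 and C2. Two bonds are new: C6-S8 and O1-C2. C6-N3 drops to a single bond, and S8-C2 drops to a single bond. The formal charges on N3 and O1 are gone. C6 and C2 are stereocentres in the ring as drawn. One set of geometries, optimised at B3LYP-D3(BJ)/def2-SVP, serves both levels; by reaction energy is meant the difference between the separate, relaxed molecules of the two sides; all energies are electronic energies in the gas phase. At B3LYP/def2-SVP this step's reaction energy is -20.1 kcal/mol; at B3LYP-D3(BJ)/def2-SVP it is -27.7 kcal/mol; the shift is -7.6 kcal/mol. In this class, with 40 steps counted, shifts run from -9.8 kcal/mol to -6.5 kcal/mol in eight cases of ten, with a median of -7.9 kcal/mol; this step, one of those counted, lies inside that span. For a further step of this class, the class's rule gives that step's reaction energy at B3LYP-D3(BJ)/def2-SVP as the one at B3LYP/def2-SVP less 7.9 kcal/mol, usually to within 1.9 kcal/mol (how far that span reaches from its median); such a margin covers the move from one level to the other and says nothing of the error left at the second. Worked on this step, -20.1 kcal/mol less 7.9 kcal/mol makes -28.0 kcal/mol, against -27.7 kcal/mol at B3LYP-D3(BJ)/def2-SVP, a gap of 0.3 kcal/mol, inside the margin.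

How often such an estimate holds was counted on some computed cases of the class; for further cases it may hold less often.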